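Exam question: starting from the structures, how does the reaction `O=[C:8]1[CH2:2][CH:3]=[C:7]1c1ccccn1>>O=[C:8]=[C:7](c1ccccn1)[CH:3]=[CH2:2]` run, how high is its barrier, and where on its path does the transition state lie?

The reactant `O=[C:8]1[CH2:2][CH:3]=[C:7]1c1ccccn1` is a ketone with a four-membered ring. The carbonyl carbon C8 is bonded to the methylene carbon C2 and to C7. C2 carries only its two hydrogens. C7 carries the pyridyl group, attached through the pyridine carbon next to the nitrogen, and a double bond joins C7 to C3. C3 bears one hydrogen and is bonded to C2.

In the product `[CH2:2]=[CH:3][C:7](=[C:8]=O)c1ccccn1` that ring is gone. C8 stands between the oxygen and C7, with a double bond to each. C7 keeps the pyridyl group and is bonded to C3. C3 and C2 make up the vinyl group, with C2 as its methylene end. No bond of the pyridyl group changes as drawn. Reading one structure against the other, C8-C2 breaks. C8-C7 rises to a double bond, C3-C2 rises to a double bond, and C7-C3 drops to a single bond.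

As drawn, from left to right, this step is an electrocyclic ring opening of a cyclobutenone to a vinylketene.

From the structures one would expect a single concerted stage through one transition state. The forecaster thought that the opening of the small ring should lower the barrier. The forecaster reasoned that the stabilisation brought by the ketene should lower it further. It also expected the pyridyl group on C7 to stabilise the transition state through conjugation. The forecaster argued that the conjugated product should lie fairly close in energy to the reactant. It concluded that the transition state should be central.

The path can now be followed from the reactant end. For the energies, barriers are counted from the minimum at the reactant end of the path; unless something else is named they are given in electronic energy, in the gas phase, at B3LYP-D3(BJ)/def2-SVP. For the bonds, by bond order is meant the Wiberg bond order in the IAO basis. As for the shape of the path, the blind forecast that the path would run in one stage holds: the path has a single stage.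

The bond to look at along this stage is C8-C2. What to read at each point is the distance between its two carbons and its bond order. In the calculation, at 1% of the stretch of the path in which the bonds change the electronic energy at B3LYP-D3(BJ)/def2-SVP in the gas phase is 6.5 kcal/mol above the minimum at the reactant end of the path, with C8-C2 at 1.66 Å (bond order 0.88).

The next thing to locate is the saddle point. Where does it lie? The transition state comes at 54% of the stretch of the path in which the bonds change. How far has C8-C2 changed by that place? C8-C2 is half changed at 51% of that stretch. Concerning the position of the saddle point, the blind forecast that the transition state would be central holds: judged by how far the bond changes have come, the transition state is central.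

How high is that saddle point? Counted to it, the path has a barrier in electronic energy above the minimum at the reactant end of the path at B3LYP-D3(BJ)/def2-SVP in the gas phase that comes to 25.8 kcal/mol. Beside that figure stands a barrier in electronic energy above the minimum at the reactant end of the path at ωB97M-V/def2-TZVP//B3LYP-D3(BJ)/def2-SVP in the gas phase that comes to 28.5 kcal/mol. The blind forecast of 27.0 kcal/mol for the barrier in electronic energy above the minimum at the reactant end of the path at B3LYP-D3(BJ)/def2-SVP in the gas phase came out 1.2 kcal/mol too high, which counts as a hit.

Now the far side of the saddle point. The atoms to look at are still C8 and C2. On that side of the barrier, at 96% of the stretch of the path in which the bonds change the electronic energy at B3LYP-D3(BJ)/def2-SVP in the gas phase is 12.1 kcal/mol above the minimum at the reactant end of the path, with C8-C2 at 2.44 Å (bond order 0.11). The point at 96% of that stretch is not the path's end: its energy stands 12.7 kcal/mol above the minimum at the product end of the path. The calculation gives a -0.6 kcal/mol reaction energy in electronic energy between the minima at the two ends of the path at B3LYP-D3(BJ)/def2-SVP in the gas phase.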